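`[BH3-:8][NH3+:9].C/[N:1]=[CH:6]/c1ccoc1`

The question is what becomes of the barrier for the hydrogen transfer from `[BH3-:8][NH3+:9]` to an imine when the group on C6 is a 3-furyl ring in one reaction and a methyl group in the other.

In the 3-furyl member the imine is `C/[N:1]=[CH:6]/c1ccoc1`: N1 carries a methyl group, and C6 carries one hydrogen and the 3-furyl ring. In the methyl member the imine is `C/[CH:6]=[N:1]/C`: N1 again carries a methyl group, and C6 carries one hydrogen and the methyl group that replaces the ring. The group that varies therefore sits directly on a reacting atom. On the other molecule, H8 sits on B8 and H9 sits on N9. H8-C6 and H9-N1 form, B8-H8 and H9-N9 break, and C6-N1 drops to a single bond.

The forecaster reasoned that H8 would reach C6 as a hydride ahead of the proton H9 at N1, and that C6 would carry a partial negative charge at the transition state. It reasoned that a 3-furyl ring should take up this charge and that a methyl group should push charge toward C6. The forecaster judged that this effect would outweigh the conjugation lost from the imine. The forecaster concluded that the 3-furyl member would have the lower barrier and guessed a size for the gap.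

Barriers are counted from the separated molecules; unless something else is named they are given in electronic energy, in the gas phase, at ωB97M-V/def2-TZVP//B3LYP-D3(BJ)/def2-SVP. On the direction of the effect, the blind forecast that the 3-furyl member would have the lower barrier does not hold: the barrier in electronic energy above the separated molecules at ωB97M-V/def2-TZVP//B3LYP-D3(BJ)/def2-SVP in the gas phase for the 3-furyl member, 14.0 kcal/mol, is higher than that for the methyl member, 12.7 kcal/mol. The blind forecast of 1.5 kcal/mol for the gap by which the 3-furyl member would lie below the other, both barriers taken in electronic energy above the separated molecules at ωB97M-V/def2-TZVP//B3LYP-D3(BJ)/def2-SVP in the gas phase, came out 2.8 kcal/mol too large. With the group on C6 as the one change in the structures, the barrier in electronic energy above the separated molecules at ωB97M-V/def2-TZVP//B3LYP-D3(BJ)/def2-SVP in the gas phase of the 3-furyl member lies 1.3 kcal/mol above that of the methyl member.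

Now the two transition states, where by bond order is meant the Wiberg bond order in the IAO basis, by charge the IAO charge, at B3LYP-D3(BJ)/def2-SVP. The transition state is early in both members.

The hydrogen to ask about next is H8, which passes from B8 to C6, the atom bearing the varied group. At the transition state of the methyl member, B8-H8 and H8-C6 are about equally far along. For H9, which passes from N9 to N1, at the transition state of the methyl member, H9-N9 and H9-N1 are about equally far along, and at the transition state of the 3-furyl member, H9-N9 and H9-N1 are about equally far along. Compared directly, the two members are about the same in the mean share of their change in bond order that the four forming and breaking bonds have made, the charge on H9, the charge on N9, the charge on B8, the charge on H8, the charge on C6, the charge on N1 and the synchronicity, all at the transition state.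

The step ends with `BN` in both members, beside `CNCc1ccoc1` for the 3-furyl member and `CCNC` for the methyl member. For these two end points, the reaction energy in electronic energy between the separate, relaxed molecules of the two sides at ωB97M-V/def2-TZVP//B3LYP-D3(BJ)/def2-SVP in the gas phase for the methyl member, -26.8 kcal/mol, is lower than that for the 3-furyl member, -25.0 kcal/mol. Finally, the barrier in electronic energy above the separated molecules at B3LYP-D3(BJ)/def2-SVP in the gas phase for the methyl member, 5.2 kcal/mol, is lower than that for the 3-furyl member, 7.0 kcal/mol.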